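`[CH:1]#[N+:7][NH-:6].Fc1c(F)c(F)c([C:9]#[CH:8])c(F)c1F>>Fc1c(F)c(F)c(-[c:9]2[nH:6][n:7][cH:1][cH:8]2)c(F)c1F`

`[CH:1]#[N+:7][NH-:6].CC(=O)c1ccc([C:9]#[CH:8])cc1>>CC(=O)c1ccc(-[c:9]2[nH:6][n:7][cH:1][cH:8]2)cc1`

The two reactions drawn here belong to one class: read from left to right, each is a 1,3-dipolar cycloaddition of a nitrile imine to an alkyne.

Same in both reactions: the dipole, the parent nitrile imine `[CH:1]#[N+:7][NH-:6]`, a chain of three atoms. C1 carries one hydrogen and is triple-bonded to N7, which has the formal plus charge; N6 carries one hydrogen and the formal minus charge. The partner each time is a terminal alkyne: C8 carries a hydrogen, C9 carries an aryl ring, and C8-C9 is the triple bond. The pentafluorophenyl member uses `Fc1c(F)c(F)c([C:9]#[CH:8])c(F)c1F`, the 4-acetylphenyl member `CC(=O)c1ccc([C:9]#[CH:8])cc1`.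

Two bonds form, the same two in both members: C1-C8 and N6-C9. They link the ends of the dipole to the two alkyne carbons, so a ring of five atoms closes: C1, N7, N6, C9, C8. No bond breaks as drawn. C1-N7 and C8-C9, triple in the reactants, stay on as bonds of the new ring.

The one group changed is the aryl ring on C9. It sits directly on a reacting atom, the one that takes the new bond to N6; C8 keeps its hydrogen in both members. In the pentafluorophenyl member, the six-membered ring carries fluorine on all five remaining carbons. In the 4-acetylphenyl member, it carries one acetyl group, on the carbon opposite the one bonded to C9, and hydrogen on the other four.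

Each product is a pyrazole with its hydrogen on N6 and the aryl group on C9, the ring carbon bonded to N6: `Fc1c(F)c(F)c(-[c:9]2[nH:6][n:7][cH:1][cH:8]2)c(F)c1F` from the pentafluorophenyl member, `CC(=O)c1ccc(-[c:9]2[nH:6][n:7][cH:1][cH:8]2)cc1` from the 4-acetylphenyl member.

No lower barrier is named where the two lie within 1.0 kcal/mol; the kind of energy and the level stay the same throughout: electronic energy, at B3LYP-D3(BJ)/def2-SVP; either member's barrier starts from the separated molecules; one set of geometries, from the gas phase, serves both media.

In the gas phase the calculation gives 3.7 kcal/mol for the pentafluorophenyl member and 4.9 kcal/mol for the 4-acetylphenyl member; the gap is 1.2 kcal/mol, and the lower barrier is the pentafluorophenyl member's.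

In a conductor-like polarizable continuum model of toluene one finds a barrier of 4.9 kcal/mol for the pentafluorophenyl member and of 6.0 kcal/mol for the 4-acetylphenyl member; between the two lies a gap of 1.1 kcal/mol, the pentafluorophenyl member being the lower.

The barriers move by +1.2 kcal/mol for the pentafluorophenyl member and by +1.1 kcal/mol for the 4-acetylphenyl member between the gas phase and the conductor-like model of toluene; the 4-acetylphenyl member's barrier less the pentafluorophenyl member's makes a gap of +1.2 kcal/mol before the change and of +1.1 kcal/mol after, a move of 0.1 kcal/mol.

Among 59 counted pairs that 82 reactions of the class form, a single barrier moves by a median of 1.0 kcal/mol, the gap of a pair by a median of 0.3 kcal/mol, signs left aside; eight of ten gaps stay within 0.5 kcal/mol; counted over the 28 pairs whose gap is called in the gas phase: the same order in the conductor-like model of toluene in 25, the other order in none, too close to call in 3; the count takes in this pair too.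

Turning to a further pair of the class, take the gap in the gas phase as the estimate of the gap in the conductor-like model of toluene, usually to within 0.5 kcal/mol; against a gap's 0.3 kcal/mol, a barrier's own median move is 1.0 kcal/mol: twice as much or more; none of these numbers says how accurate the continuum model is.

Here the gap moves by 0.1 kcal/mol, which is within the allowance of 0.5 kcal/mol; the pentafluorophenyl member has the lower barrier in the gas phase and in the conductor-like model of toluene alike: the order holds.

How often such an estimate holds was counted on some computed cases of the class; for further cases it may hold less often.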